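`CN(C)C(=O)[C:6]#[N+:2][S-:3].CC(C)(C)[C:7]#[CH:8]`

Notes to self: read the structures first. The dimethylamide group sits on C6, C6 is bonded to N2, and N2 is bonded to the terminal S3. N2 carries a formal plus charge and S3 a formal minus charge. On the other partner, the tert-butyl group sits on C7, and C8 at the other end of the triple bond carries a hydrogen. As drawn: `CN(C)C(=O)[C:6]#[N+:2][S-:3].CC(C)(C)[C:7]#[CH:8]>>CN(C)C(=O)[c:6]1[n:2][s:3][c:7](C(C)(C)C)[cH:8]1`. The step drawn here, read from left to right, is a 1,3-dipolar cycloaddition of a nitrile sulfide to an alkyne.

Two bonds form, C6-C8 and S3-C7. The drawn product has a five-membered ring.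

Now the forecaster's view from the structures alone. The forecaster reasoned that the dipole was fragile, with a weak nitrogen-sulfur linkage and a large separation of charge. It concluded that such a dipole should react readily. For the driving force, the forecaster argued that the step would trade two pi bonds for two sigma bonds and an aromatic ring. It reasoned that one of those pi bonds would belong to a high-energy dipole. It thought that the weak nitrogen-sulfur bond would start this dipole even higher in energy than related dipoles.

Convention before any energy: unless something else is named, an energy here is an electronic energy at ωB97M-V/def2-TZVP on geometries from B3LYP-D3(BJ)/def2-SVP in the gas phase, and a barrier is counted from the separated molecules. The calculation places the saddle point at a 9.7 kcal/mol barrier in electronic energy above the separated molecules at ωB97M-V/def2-TZVP//B3LYP-D3(BJ)/def2-SVP in the gas phase. Concerning that barrier, the blind forecast of 10.0 kcal/mol for the barrier in electronic energy above the separated molecules at ωB97M-V/def2-TZVP//B3LYP-D3(BJ)/def2-SVP in the gas phase lies 0.3 kcal/mol over the calculated value and counts as a hit.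

Now up the ladder of energy kinds. Zero-point energy comes in with a 10.3 kcal/mol barrier in electronic energy with zero-point energy above the separated molecules at ωB97M-V/def2-TZVP//B3LYP-D3(BJ)/def2-SVP in the gas phase. Enthalpy brings a 10.1 kcal/mol barrier in enthalpy above the separated molecules at ωB97M-V/def2-TZVP//B3LYP-D3(BJ)/def2-SVP in the gas phase. Free energy is the next rung, with a 22.2 kcal/mol barrier in free energy (harmonic, 1 atm) above the separated molecules at ωB97M-V/def2-TZVP//B3LYP-D3(BJ)/def2-SVP in the gas phase. Going from electronic energy to free energy (harmonic, 1 atm) at B3LYP-D3(BJ)/def2-SVP in the gas phase raises the barrier, counted from the separated molecules, by 12.4 kcal/mol. Changing the treatment of the low modes gives a 23.2 kcal/mol barrier in free energy (low modes after Grimme, 1 atm) above the separated molecules at ωB97M-V/def2-TZVP//B3LYP-D3(BJ)/def2-SVP in the gas phase.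

The standard state for dissolved molecules is the reference concentration at which each species is counted, here a molar one in place of the reference pressure of a gas. With that choice, the harmonic treatment gives a 20.3 kcal/mol barrier in free energy (harmonic, 1 M) above the separated molecules at ωB97M-V/def2-TZVP//B3LYP-D3(BJ)/def2-SVP in the gas phase. The low-mode treatment then gives a 21.3 kcal/mol barrier in free energy (low modes after Grimme, 1 M) above the separated molecules at ωB97M-V/def2-TZVP//B3LYP-D3(BJ)/def2-SVP in the gas phase.

Last, where the step leads. The path ends with a -81.5 kcal/mol reaction energy in electronic energy between the minima at the two ends of the path at ωB97M-V/def2-TZVP//B3LYP-D3(BJ)/def2-SVP in the gas phase. Beside it stands a -74.5 kcal/mol reaction energy in electronic energy between the minima at the two ends of the path at B3LYP-D3(BJ)/def2-SVP in the gas phase. The step also shows a -88.6 kcal/mol reaction energy in electronic energy between the separate, relaxed molecules of the two sides at ωB97M-V/def2-TZVP//B3LYP-D3(BJ)/def2-SVP in the gas phase. The blind forecast of -80.0 kcal/mol for the reaction energy in electronic energy between the separate, relaxed molecules of the two sides at ωB97M-V/def2-TZVP//B3LYP-D3(BJ)/def2-SVP in the gas phase lies 8.6 kcal/mol over the calculated value.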